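The question is which bonds change in the step `c1ccc([C:6]2=[N:4][C@@H:3](c3ccccn3)[CH2:1]2)cc1>>c1ccc([C:6](/[N:4]=[CH:3]/c2ccccn2)=[CH2:1])cc1` and what barrier the calculation gives for it.

One bond has to be broken and none has to be made between atoms that were apart: C1-C3 breaks, C1-C6 rises to a double bond, N4-C3 rises to a double bond, and C6-N4 drops to a single bond. The reactant `c1ccc([C:6]2=[N:4][C@@H:3](c3ccccn3)[CH2:1]2)cc1` is a four-membered ring of C1, C3, N4 and C6. C6 carries the phenyl group and is doubly bonded to N4. C3 carries a hydrogen and the pyridyl group, joined through the carbon next to that group's nitrogen, and it is the stereocentre of the molecule. C1 is the ring methylene, bonded to both C3 and C6.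

All four ring bonds are among the bonds that change. Cutting C1-C3 alone leaves C1 and C3 each one bond short. C1 makes up for this with an extra bond to C6, C6 gives up its extra bond to N4, and N4 passes that bond on to C3. Every atom keeps its valence, and neither side of the reaction bears a formal charge. The product `[CH2:1]=[C:6](/[N:4]=[CH:3]/c1ccccn1)c1ccccc1` is an open chain: C1 is a terminal methylene doubly bonded to C6, C6 keeps the phenyl group and a single bond to N4, and N4 is doubly bonded to C3, which keeps its hydrogen and the pyridyl group. The phenyl and pyridyl rings change no bond in this step. Reactant and product are isomers, and one saddle point lies between the two minima.

No structure was relaxed in a solvent: each number there rests on single points at the gas-phase geometries and is set against the gas phase; energies are electronic, at B3LYP-D3(BJ)/def2-SVP, the barrier counted from the minimum at the reactant end of the path; 0.5 kcal/mol or less counts as about the same. For this opening of the ring, the calculation finds a barrier of 28.5 kcal/mol in the gas phase. Acetonitrile raises the barrier by 0.1 kcal/mol in the conductor-like model and raises it by 1.0 kcal/mol in SMD: the first counts as about the same as in the gas phase. Toluene raises the barrier by 0.1 kcal/mol in the conductor-like model and raises it by 0.8 kcal/mol in SMD: the first counts as about the same as in the gas phase. Acetonitrile and toluene leave the barrier about where the other does, 0.0 kcal/mol apart, both in the conductor-like model. The charges are IAO charges. The labelled atoms as drawn are the methylene carbon C1, the pyridyl-bearing carbon C3, the ring nitrogen N4 and the phenyl-bearing carbon C6, and the bonds that change at them are C1-C3, which breaks, C1-C6 and N4-C3, which rise to double bonds, and C6-N4, which drops to a single bond. Signs aside, the labelled atoms bear about as much charge at the transition state as at the reactant end of the path. In every 100 steps computed alike whose labelled atoms bear about as much charge, signs aside, at the transition state, acetonitrile in the conductor-like model lowers the barrier in 46, raises it in 18 and leaves it about the same in 36: this step belongs to the 36 with about the same barrier; in SMD acetonitrile raises this step's barrier.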